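How high is the barrier of this one step: `O=C1c2ccc(Cl)cc2/C(C(N1C)=O)=C(\O)N([C:3]([O:4][C:1](C)(C)[CH3:9])=[O:6])c1c(Cl)cc(Cl)cc1>>CN1C(=O)c2ccc(cc2/C(C1=O)=C(/N(c1ccc(cc1Cl)Cl)[C:3]([OH:6])=[O:4])O)Cl.C[C:1](C)=[CH2:9]`?

The drawing shows a loss of isobutene from a tert-butyl carbamate.

Which bonds have to change? In the reactant, C3 is the carbonyl carbon of the carbamate: it is doubly bonded to O6, singly bonded to O4, and joined to the nitrogen. O4 links C3 to C1, the quaternary carbon of the tert-butyl group, and C9 is one of the three methyl carbons on C1. H9 is one of the hydrogens on C9. In the products, the former H9 sits on O6, and C1 and C9 belong to the alkene. So O6-H9 forms, while O4-C1 and C9-H9 break: one bond forms and two break. C3-O6 becomes a single bond, C3-O4 becomes double, and C1-C9 turns into a double bond.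

What sits on or next to these atoms? C1 carries two further methyl groups besides C9. The nitrogen on C3 carries a dichlorophenyl ring and a carbon bearing a hydroxyl group, and that carbon is doubly bonded to a ring carbon.

The open questions now concern the saddle point. How long is each of the three bonds there, and how do O4-C1 and C9-H9 compare with the same bonds in the reactant? The computed structure shows an O4-C1 length of 1.47 Å at the path's start and C9-H9 at 1.09 Å at the start of the path. Against these stand lengths of 1.43 Å for O6-H9 and 2.27 Å for O4-C1 and 1.24 Å for C9-H9 in the transition structure. Beside them, the new hydroxyl group appears with O6-H9 at 0.98 Å at the product end of the path.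

Lengths leave a further question: how much bonding is present in each? A second measure comes in here: Wiberg bond orders are those of GFN2-xTB. For the bonds that form and break, the computation shows O6-H9 with a bond order of 0.26 at the transition state, O4-C1 with a bond order of 0.15 and C9-H9 with a bond order of 0.55.

And the three bonds that differ between single and double in the drawings? The computed structure holds C3-O6 with a bond order of 1.37, C3-O4 with a bond order of 1.50 and C1-C9 with a bond order of 1.37.

How high, then, is the barrier? As for the energies, barriers count from the minimum on the reactant side, in gas-phase free energy (298 K, 1 atm, Grimme's treatment of low modes). Behind the coordinates and energies stands the neural network potential OrbMol v2. The potential imitates ωB97M-V with def2-TZVPD. A small network taught on like steps at the potential's target DFT level corrected the electronic energies. The computation gives a 34.3 kcal/mol barrier. One starting conformer underlies the barrier.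

Where does the step end? The products come out with a 9.5 kcal/mol reaction energy, between the two end minima, where the products remain together as one complex. Thermal terms come from the uncorrected potential.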